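Look first at what sits around the reacting atoms. In `N#C[c:5]1[cH:8][cH:6]o[cH:1]1` the ring oxygen joins C1 and C6, and the cyano group stands on C5, next to C1. In `C[N:7]=[O:2]` a methyl group stands on N7. What has to happen to reach `C[N:7]1[C@@H:6]2O[C@@H:1]([C:5](C#N)=[CH:8]2)[O:2]1`? C6-N7 forms and C1-O2 forms, in the same step. C8-C5 rises to a double bond, and N7-O2 drops to a single bond. The reacting atoms form a ring of six atoms at the transition state, and its shape is exo.

How high would you put the climb from the structures alone? The forecaster reasoned that the nitrogen-oxygen double bond is weak and strongly electrophilic, so that giving it up should cost little. It thought that the cyano group would weaken the donor ability of the diene and would slow the attack somewhat. For the reaction energy, the forecaster argued that the loss of delocalisation in the five-membered ring would offset much of the gain from the new single bonds.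

Now you need a convention: energies are given in electronic energy at ωB97M-V/def2-TZVP//B3LYP-D3(BJ)/def2-SVP in the gas phase, unless something else is named, and a barrier is counted from the separated molecules. For this saddle point the calculation finds a barrier in electronic energy above the separated molecules at ωB97M-V/def2-TZVP//B3LYP-D3(BJ)/def2-SVP in the gas phase that comes to 25.0 kcal/mol. On the height of the climb, the blind forecast of 14.0 kcal/mol for the barrier in electronic energy above the separated molecules at ωB97M-V/def2-TZVP//B3LYP-D3(BJ)/def2-SVP in the gas phase was 11.0 kcal/mol too low. The two sides are separated by a reaction energy of -5.9 kcal/mol in electronic energy between the separate, relaxed molecules of the two sides at ωB97M-V/def2-TZVP//B3LYP-D3(BJ)/def2-SVP in the gas phase. The blind forecast of -10.0 kcal/mol for the reaction energy in electronic energy between the separate, relaxed molecules of the two sides at ωB97M-V/def2-TZVP//B3LYP-D3(BJ)/def2-SVP in the gas phase was 4.1 kcal/mol too low.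

From where else can you count? The two partners form a complex, and from that zero the same saddle point has a barrier in electronic energy above the complex of the two partners at ωB97M-V/def2-TZVP//B3LYP-D3(BJ)/def2-SVP in the gas phase that comes to 27.6 kcal/mol.

What do other levels give on the same geometries? Set side by side, the barrier in electronic energy above the separated molecules in the gas phase, always with the saddle point and the minima on both sides as optimised at B3LYP-D3(BJ)/def2-SVP, comes to 18.6 kcal/mol at B3LYP-D3(BJ)/def2-SVP, 22.1 kcal/mol at M06-2X/6-31G(d), 22.8 kcal/mol at ωB97X-D/def2-SVP and 25.0 kcal/mol at ωB97M-V/def2-TZVP. Against the geometry's own level, in electronic energy in the gas phase, the change from B3LYP-D3(BJ)/def2-SVP to M06-2X/6-31G(d)//B3LYP-D3(BJ)/def2-SVP raises the barrier, counted from the separated molecules, by 3.5 kcal/mol. Likewise, in electronic energy in the gas phase, the change from B3LYP-D3(BJ)/def2-SVP to ωB97X-D/def2-SVP//B3LYP-D3(BJ)/def2-SVP raises the barrier, counted from the separated molecules, by 4.2 kcal/mol.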